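In `C[C:8]1=[C:6](c2ncco2)[O:1][C:7](=[O:4])[C:10]1=[O:5]>>C[C:8]([C:6](c1ncco1)=[O:1])=[C:10]=[O:5].[C-:7]#[O+:4]`, C8 carries a methyl group and C6 an oxazole ring, attached through the ring carbon that lies between its nitrogen and its oxygen. The reactant `C[C:8]1=[C:6](c2ncco2)[O:1][C:7](=[O:4])[C:10]1=[O:5]` is a five-membered ring with two neighbouring carbonyl groups. The step drawn here, read from left to right, is a loss of carbon monoxide from a furan-2,3-dione to an alpha-oxoketene. In that ring, C6 is bonded to the ring oxygen O1 and joined to C8 by the carbon-carbon double bond. C7 stands between O1 and C10 and carries O4, while C10 stands next to C8 and carries O5. The product side holds two molecules, the open-chain `C[C:8](=[C:10]=[O:5])[C:6](=[O:1])c1ncco1` and carbon monoxide, `[C-:7]#[O+:4]`, which consists of C7 and O4. O1-C7 breaks and C7-C10 breaks; these two cuts open the ring and detach C7 with its oxygen. No pair of atoms bonded on the product side is unbonded on the reactant side. O1-C6 rises to a double bond, and C6 becomes a ketone carbon bearing the oxazole ring. C8-C6 drops to a single bond. C10-C8 rises to a double bond, which gives the ketene unit of C8, C10 and O5. C7-O4 is drawn as a triple bond in the small product, with a formal negative charge on C7 and a formal positive charge on O4. The comparison is of electronic energies in the gas phase; by reaction energy is meant the difference between the separate, relaxed molecules of the two sides; one set of geometries, optimised at B3LYP-D3(BJ)/def2-SVP, serves both levels. The reaction energy of this step is 22.0 kcal/mol at B3LYP/def2-SVP, 24.9 kcal/mol at B3LYP-D3(BJ)/def2-SVP; the shift is +2.9 kcal/mol. Over 350 counted steps of this class, the median shift is +3.0 kcal/mol and eight of ten fall between +2.6 kcal/mol and +3.2 kcal/mol; this step, one of those counted, lies inside that span. With a further step of this class in hand, the estimate of the reaction energy at B3LYP-D3(BJ)/def2-SVP is the value at B3LYP/def2-SVP plus 3.0 kcal/mol; the margin is 0.4 kcal/mol, as far as that span reaches from the median; the margin tells how well the one level can stand in for the other in this class, not how accurate either is. Worked on this step, 22.0 kcal/mol plus 3.0 kcal/mol makes 25.0 kcal/mol; the calculation at B3LYP-D3(BJ)/def2-SVP has 24.9 kcal/mol, 0.1 kcal/mol away, inside the margin. B3LYP-D3(BJ)/def2-SVP puts this step's reaction energy too high: on the same geometries ωB97M-V/def2-TZVP gives +17.1 kcal/mol.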